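Student: How high is the barrier for splitting `CC(=O)CC=O` into two ketenes and dihydrogen, and how far off was a guess made from the structures alone?

Let us start with what the forecaster could see. It had the drawn structures, the list of bonds that change, the level and the medium. It saw no number of the calculation. The labelled reaction is `O=[CH:8][CH2:5][C:7](=O)[CH3:9]>>O=[C:7]=[CH2:9].O=[C:8]=[CH2:5].[H][H]`. The chain runs from the methyl carbon C9 through the ketone carbon C7 and the methylene carbon C5 to the aldehyde carbon C8. H9 sits on C9 and H8 sits on C8. In the step C9-H9 breaks, C8-H8 breaks, C7-C5 breaks, and H9-H8 forms. What remains of the skeleton is two molecules of `C=C=O`, beside `[H][H]`. The six reacting atoms H9, C9, C7, C5, C8 and H8 make up the ring of the transition state.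

Now the reasoning of the forecaster. The forecaster reasoned that no polar reagent helps. It reasoned that two bonds from carbon to hydrogen and one bond of the skeleton are given up for a single bond between the hydrogens and two cumulated double bonds. The forecaster argued that the two hydrogens stand at opposite ends of the chain, so that the molecule would have to coil until they meet. The forecaster concluded that the step should cost a great deal of energy and that the barrier should be very high. The forecaster inferred that the transition state should look like the products. It expected the central bond of the skeleton to be stretched a long way there. It expected the two hydrogens to stand close to their distance in free dihydrogen, though still somewhat beyond it.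

Then the calculation. Begin with the geometry of the saddle point, where it gives 0.86 Å for H9-H8 and 1.87 Å for C9-H9 and 1.75 Å for C7-C5 and 1.88 Å for C8-H8 at the transition state. For scale, the chain starts with C7-C5 at 1.54 Å at the reactant end of the path, and the free dihydrogen ends with H9-H8 at 0.76 Å at the product end of the path.

Lengths alone do not say how far each bond has gone, so we turn to bond orders, and one convention is needed: by bond order is meant the Wiberg bond order in the IAO basis, by charge the IAO charge, at B3LYP-D3(BJ)/def2-SVP. For the two bonds to hydrogen the calculation finds that C9-H9 has made 82% of its change in bond order at the transition state and that C8-H8 has made 83% of its change in bond order. For the bond between the hydrogens, H9-H8 has made 71% of its change in bond order. For the skeleton, C7-C5 has made 31% of its change in bond order. On the sequence the calculation says that along the path C7-C5 lags behind H9-H8, and along the path the bonds change in one stage. Over all four, on average the four forming and breaking bonds stand at 67% of their change in bond order at the transition state.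

Now your question about the height. A word on how energies are counted: unless something else is named, an energy here is an electronic energy at ωB97M-V/def2-TZVP on geometries from B3LYP-D3(BJ)/def2-SVP in the gas phase, and a barrier is counted from the minimum at the reactant end of the path. The calculation gives a barrier of 98.1 kcal/mol in electronic energy above the minimum at the reactant end of the path at ωB97M-V/def2-TZVP//B3LYP-D3(BJ)/def2-SVP in the gas phase. The other end of the path lies at a reaction energy of 55.6 kcal/mol in electronic energy between the minima at the two ends of the path at ωB97M-V/def2-TZVP//B3LYP-D3(BJ)/def2-SVP in the gas phase.

That leaves the guesses, one at a time. On the height: the blind forecast of 93.0 kcal/mol for the barrier in electronic energy above the minimum at the reactant end of the path at ωB97M-V/def2-TZVP//B3LYP-D3(BJ)/def2-SVP in the gas phase came out 5.1 kcal/mol too low. On the place of the saddle point along the path: the blind forecast that the transition state would be late holds: the transition state is late. On the pair of hydrogens: the blind forecast of 0.95 Å for H9-H8 at the transition state came out 0.09 Å too long, which counts as a hit. On the central bond of the skeleton: the forecast of 2.15 Å for C7-C5 came out 0.40 Å too long.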